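`COC(=O)[C:8]1=[C:9](C(C)=O)[C@H:7]2[CH:5]=[CH:6][C@@H:11]1[CH2:1][CH2:3]2`

Which bonds change in this bicyclic keto ester, and between which atoms?

Begin with what stands on the reacting atoms: a methyl ester group on C8 and an acetyl group on C9, in `COC(=O)[C:8]1=[C:9](C(C)=O)[C@H:7]2[CH:5]=[CH:6][C@@H:11]1[CH2:1][CH2:3]2>>COC(=O)[c:8]1[c:9](C(C)=O)[cH:7][cH:5][cH:6][cH:11]1.[CH2:1]=[CH2:3]`.

As drawn, from left to right, this step is a retro-Diels-Alder loss of an alkene from a bicyclooctadiene to an arene.

The reactant has two bridgehead carbons, C7 and C11, each bearing one hydrogen, and three two-carbon bridges join them. One bridge runs from C7 through C9 and C8 to C11, with a double bond between C9 and C8; these two carbons carry the two carbonyl groups and no hydrogen. Another bridge runs from C7 through C5 and C6 to C11, with a double bond between C5 and C6 and one hydrogen on each of these carbons. The third bridge runs from C7 through C3 and C1 to C11 and is saturated: two methylene groups. The two unsaturated bridges and the bridgeheads make up a six-membered ring of C7, C9, C8, C11, C6 and C5. No atom carries a formal charge on either side of the arrow.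

Two bonds break, C7-C3 and C11-C1, and these are the two links that tie the saturated bridge to the rest of the molecule. C1-C3 rises to a double bond, and the two methylene groups are released as ethene. Within the six-membered ring, C7-C9, C7-C5, C8-C11 and C11-C6 gain double-bond character, while C9-C8 and C6-C5, double in the reactant, become ring bonds of the arene. What is new in `COC(=O)[c:8]1[cH:11][cH:6][cH:5][cH:7][c:9]1C(C)=O` is the benzene ring, in which C7 and C11 are ring carbons with one hydrogen each and no longer stereocentres.

Both barriers count from the reactant at its lowest located minimum, at B3LYP-D3(BJ)/def2-SVP in the gas phase, with geometries and harmonic frequencies of that level; in this class one molecule passes through the saddle point.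

Vibrations keep half a quantum each even at absolute zero: the zero-point energy; its change on the way to the saddle point goes into the barrier.

In electronic energy 28.9 kcal/mol, with zero-point energy 26.2 kcal/mol: this reaction's correction comes to -2.7 kcal/mol.

113 reactions counted for the class: a median correction of -2.7 kcal/mol, four in five between -3.0 kcal/mol and -2.5 kcal/mol.

Taking 2.7 kcal/mol off the electronic barrier of each of these reactions gave the one with zero-point energy to within 0.3 kcal/mol in at least four cases in five: the margin to keep.

Here: 28.9 kcal/mol less 2.7 kcal/mol leaves 26.2 kcal/mol, against 26.2 kcal/mol computed: 0.0 kcal/mol apart, inside the margin.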